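Which bonds have to be made and broken in `CC[C@@H:6]([CH2:1]C(F)(F)F)[N+:4](C)(C)[O-:9]>>CC/[CH:6]=[CH:1]\C(F)(F)F.C[N:4](C)[OH:9]`? Read from the two sides, H1-O9 forms, H1-C1 breaks and C6-N4 breaks, and C1-C6 rises to a double bond. The step drawn here, read from left to right, is a Cope elimination. C1 carries the trifluoromethyl group and C6 the ethyl group. O9 is bonded to N4, and in the reactant these two atoms carry formal charges of opposite sign.

A drawing holds no energies, so what has to be known first is where the numbers come from. The saddle point and the minima on both sides were optimised at B3LYP-D3(BJ)/def2-SVP, and every other level here is a single point on those geometries. How high is the barrier, what is the reaction energy, and how far do these numbers differ from level to level?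

Unless something else is named, barriers are counted from the reactant at its lowest located minimum and given in electronic energy, in the gas phase, at B3LYP-D3(BJ)/def2-SVP. The calculation has a 12.6 kcal/mol barrier above the reactant at its lowest located minimum, in electronic energy at B3LYP-D3(BJ)/def2-SVP in the gas phase. Beside it stands a reaction energy of 7.6 kcal/mol between the separate, relaxed molecules of the two sides, in electronic energy at B3LYP-D3(BJ)/def2-SVP in the gas phase.

Does the barrier stay put if the basis set changes? The level to ask is B3LYP-D3(BJ)/6-31G(d). The step here shows a 16.2 kcal/mol barrier above the reactant at its lowest located minimum, in electronic energy at B3LYP-D3(BJ)/6-31G(d)//B3LYP-D3(BJ)/def2-SVP in the gas phase. For the two sides there is a reaction energy of 10.5 kcal/mol between the separate, relaxed molecules of the two sides, in electronic energy at B3LYP-D3(BJ)/6-31G(d)//B3LYP-D3(BJ)/def2-SVP in the gas phase. Going from B3LYP-D3(BJ)/def2-SVP to B3LYP-D3(BJ)/6-31G(d)//B3LYP-D3(BJ)/def2-SVP, in electronic energy in the gas phase, raises the barrier, counted from the reactant at its lowest located minimum, by 3.6 kcal/mol.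

Next in line, on that same basis set, is B3LYP/6-31G(d). Its answer is a 15.4 kcal/mol barrier above the reactant at its lowest located minimum, in electronic energy at B3LYP/6-31G(d)//B3LYP-D3(BJ)/def2-SVP in the gas phase. The two sides now stand at a reaction energy of 1.7 kcal/mol between the separate, relaxed molecules of the two sides, in electronic energy at B3LYP/6-31G(d)//B3LYP-D3(BJ)/def2-SVP in the gas phase. Going from B3LYP-D3(BJ)/def2-SVP to B3LYP/6-31G(d)//B3LYP-D3(BJ)/def2-SVP, in electronic energy in the gas phase, raises the barrier, counted from the reactant at its lowest located minimum, by 2.8 kcal/mol.

What of a different functional on the original basis set? The step comes out with a 13.1 kcal/mol barrier above the reactant at its lowest located minimum, in electronic energy at PBE0-D3(BJ)/def2-SVP//B3LYP-D3(BJ)/def2-SVP in the gas phase. The two sides come with a reaction energy of 11.2 kcal/mol between the separate, relaxed molecules of the two sides, in electronic energy at PBE0-D3(BJ)/def2-SVP//B3LYP-D3(BJ)/def2-SVP in the gas phase. Going from B3LYP-D3(BJ)/def2-SVP to PBE0-D3(BJ)/def2-SVP//B3LYP-D3(BJ)/def2-SVP, in electronic energy in the gas phase, moves the barrier, counted from the reactant at its lowest located minimum, by 0.5 kcal/mol: the two values count as about the same.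

Two levels remain, a third functional on two further basis sets. What does ωB97X-D/6-311+G(d,p) say? The answer is an 18.4 kcal/mol barrier above the reactant at its lowest located minimum, in electronic energy at ωB97X-D/6-311+G(d,p)//B3LYP-D3(BJ)/def2-SVP in the gas phase. For the two sides it is a reaction energy of 7.3 kcal/mol between the separate, relaxed molecules of the two sides, in electronic energy at ωB97X-D/6-311+G(d,p)//B3LYP-D3(BJ)/def2-SVP in the gas phase. Going from B3LYP-D3(BJ)/def2-SVP to ωB97X-D/6-311+G(d,p)//B3LYP-D3(BJ)/def2-SVP, in electronic energy in the gas phase, raises the barrier, counted from the reactant at its lowest located minimum, by 5.8 kcal/mol.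

And ωB97X-D/def2-TZVP? Here the step shows an 18.3 kcal/mol barrier above the reactant at its lowest located minimum, in electronic energy at ωB97X-D/def2-TZVP//B3LYP-D3(BJ)/def2-SVP in the gas phase. The two sides carry a reaction energy of 5.9 kcal/mol between the separate, relaxed molecules of the two sides, in electronic energy at ωB97X-D/def2-TZVP//B3LYP-D3(BJ)/def2-SVP in the gas phase. Going from B3LYP-D3(BJ)/def2-SVP to ωB97X-D/def2-TZVP//B3LYP-D3(BJ)/def2-SVP, in electronic energy in the gas phase, raises the barrier, counted from the reactant at its lowest located minimum, by 5.7 kcal/mol.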